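Begin with what stands on the reacting atoms of `CN1C(=O)C[C@H]1CC#N`. The labelled form, `C[N:2]1[C:6](=O)[CH2:4][C@H:9]1CC#N`, shows a four-membered ring of N2, C6, C4 and C9. N2 carries a methyl group, C6 carries the carbonyl oxygen, and C4 is a methylene. C9 carries one hydrogen and a side chain: one methylene, then the cyano group. As drawn, from left to right, this step is a [2+2] cycloreversion of a beta-lactam to an alkene and an isocyanate. What has to happen to reach `C[N:2]=[C:6]=O` and `[CH2:4]=[CH:9]CC#N`? C4-C6 breaks and C9-N2 breaks. C4-C9 rises to a double bond, and N2-C6 rises to a double bond.

That much can be read from the drawing; the rest cannot. A sceptic asks three things before accepting any energy for this step. How high is the saddle point above the reactant? How far does that number differ from one level to the next? And what energy separates the two sides? The saddle point and the minima on both sides were optimised at B3LYP-D3(BJ)/def2-SVP, the geometry's own level, and every other level here is a single point on those geometries. The level is B3LYP-D3(BJ)/def2-SVP in the gas phase and the energies are given in electronic energy, unless something else is named; a barrier is counted from the reactant at its lowest located minimum.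

The starting figure for the saddle point is a 57.1 kcal/mol barrier in electronic energy above the reactant at its lowest located minimum at B3LYP-D3(BJ)/def2-SVP in the gas phase. What happens to this number when only the basis set is exchanged? The calculation has a 55.2 kcal/mol barrier in electronic energy above the reactant at its lowest located minimum at B3LYP-D3(BJ)/6-31G(d)//B3LYP-D3(BJ)/def2-SVP in the gas phase. And with the other functional on that same basis set? Here the answer is a 62.1 kcal/mol barrier in electronic energy above the reactant at its lowest located minimum at M06-2X/6-31G(d)//B3LYP-D3(BJ)/def2-SVP in the gas phase. One level remains to be asked about, and it brings a 59.8 kcal/mol barrier in electronic energy above the reactant at its lowest located minimum at M06-2X/6-311+G(d,p)//B3LYP-D3(BJ)/def2-SVP in the gas phase.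

Now the two sides, taken as separate molecules. What does the step cost from end to end? The starting figure is a reaction energy in electronic energy between the separate, relaxed molecules of the two sides at B3LYP-D3(BJ)/def2-SVP in the gas phase that comes to 19.9 kcal/mol. The next level brings a reaction energy in electronic energy between the separate, relaxed molecules of the two sides at B3LYP-D3(BJ)/6-31G(d)//B3LYP-D3(BJ)/def2-SVP in the gas phase that comes to 20.9 kcal/mol. Then there is a reaction energy in electronic energy between the separate, relaxed molecules of the two sides at M06-2X/6-31G(d)//B3LYP-D3(BJ)/def2-SVP in the gas phase that comes to 23.5 kcal/mol, and the last level brings a reaction energy in electronic energy between the separate, relaxed molecules of the two sides at M06-2X/6-311+G(d,p)//B3LYP-D3(BJ)/def2-SVP in the gas phase that comes to 19.0 kcal/mol.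

How large, exactly, is each difference in the barrier, and in which direction does it run? Take the levels in the same order. Set against B3LYP-D3(BJ)/def2-SVP, B3LYP-D3(BJ)/6-31G(d)//B3LYP-D3(BJ)/def2-SVP lowers the barrier, counted from the reactant at its lowest located minimum, by 1.9 kcal/mol, both in electronic energy in the gas phase. The next single point needs the same check. Set against B3LYP-D3(BJ)/def2-SVP, M06-2X/6-31G(d)//B3LYP-D3(BJ)/def2-SVP raises the barrier, counted from the reactant at its lowest located minimum, by 5.0 kcal/mol, both in electronic energy in the gas phase. One more remains. Set against B3LYP-D3(BJ)/def2-SVP, M06-2X/6-311+G(d,p)//B3LYP-D3(BJ)/def2-SVP raises the barrier, counted from the reactant at its lowest located minimum, by 2.7 kcal/mol, both in electronic energy in the gas phase.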